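`CC[N+:7](=[CH2:5])[O-:8].C/[CH:3]=[CH:1]/C`

You asked how far the barrier of this ring closure moves when the methyl group on C1 of the alkene is swapped for a methoxy group, so what does that swap touch?

Let us begin with what is drawn. The methyl member is `CC[N+:7](=[CH2:5])[O-:8].C/[CH:3]=[CH:1]/C>>CC[N:7]1[CH2:5][C@@H:3](C)[C@H:1](C)[O:8]1`. The dipole `[CH2:5]=[N+:7]([O-:8])CC` has a methylene end at C5, an ethyl group on N7, a formal positive charge on N7 and a formal negative charge on O8. The alkene `C/[CH:3]=[CH:1]/C` has one methyl group on C3 and one on C1. In the methoxy member the alkene is `C/[CH:3]=[CH:1]/OC`, and C3 keeps its methyl group. The swapped group therefore sits directly on C1, an atom that gains a bond. C5-C3 and O8-C1 form, and C5-N7 and C3-C1 each drop to a single bond. The product ring has five atoms: N7, C5, C3, C1 and O8.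

What should the swap do? The forecaster reasoned that a methoxy group would raise the alkene's occupied orbital and concentrate electron density on C3. It reasoned that the lone pairs of the methoxy oxygen would stabilize positive character building at C1. The forecaster judged that a methyl group on C1 would be only a weak donor with no lone pair to offer. It expected the methoxy member to have the lower barrier, and it guessed a size for the gap.

The level is ωB97M-V/def2-TZVP//B3LYP-D3(BJ)/def2-SVP in the gas phase, the energies are given in electronic energy and a barrier is counted from the separated molecules, unless something else is named. On the order of the two barriers, the blind forecast that the methoxy member would have the lower barrier holds: the barrier in electronic energy above the separated molecules at ωB97M-V/def2-TZVP//B3LYP-D3(BJ)/def2-SVP in the gas phase for the methyl member, 13.8 kcal/mol, is higher than that for the methoxy member, 11.9 kcal/mol. The blind forecast of 3.0 kcal/mol for the gap by which the methoxy member would lie below the other, both barriers taken in electronic energy above the separated molecules at ωB97M-V/def2-TZVP//B3LYP-D3(BJ)/def2-SVP in the gas phase, came out 1.1 kcal/mol too large, which counts as a hit. Set directly side by side, the barrier in electronic energy above the separated molecules at ωB97M-V/def2-TZVP//B3LYP-D3(BJ)/def2-SVP in the gas phase of the methoxy member lies 1.9 kcal/mol below that of the methyl member. For comparison, the barrier in electronic energy above the separated molecules at B3LYP-D3(BJ)/def2-SVP in the gas phase for the methyl member, 8.3 kcal/mol, is higher than that for the methoxy member, 6.5 kcal/mol.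

Now keep both transition states in view and take them piece by piece. The bond orders are of Wiberg's kind, in the IAO basis and the charges are IAO charges, at B3LYP-D3(BJ)/def2-SVP. The transition state is early in both members, and the two members are about the same in the mean share of their change in bond order that the two forming bonds have made and the charge on C5, all at the transition state.

Start with the forming C5-C3 bond. At its C3 end, the charge on C3 at the transition state of the methoxy member, -0.19 e, is more negative than that at the transition state of the methyl member, -0.16 e. The other forming bond is O8-C1, and the swapped group stands on its C1 end, where the charge on C1 at the transition state of the methyl member, -0.07 e, is more negative than that at the transition state of the methoxy member, 0.11 e.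

How evenly do the two forming bonds change? The synchronicity at the transition state of the methyl member, 0.90, is larger than that at the transition state of the methoxy member, 0.78. And where does the step end? In the closed ring, and the reaction energy in electronic energy between the separate, relaxed molecules of the two sides at ωB97M-V/def2-TZVP//B3LYP-D3(BJ)/def2-SVP in the gas phase for the methoxy member, -39.3 kcal/mol, is lower than that for the methyl member, -35.7 kcal/mol.

One reacting atom remains, O8, at the other end of the O8-C1 bond: the charge on O8 at the transition state of the methoxy member, -0.51 e, is more negative than that at the transition state of the methyl member, -0.46 e.

Does the charge on O8 at the transition state go along with the barrier?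

In this pair the lower barrier in electronic energy above the separated molecules at ωB97M-V/def2-TZVP//B3LYP-D3(BJ)/def2-SVP in the gas phase goes with the more negative charge on O8 at the transition state.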